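I start from the drawing: `c1cc(Cl)ccc1CN1[C@H](C[C:6](C1)N)C(=O)O.C(#N)[CH:1]=[CH2:8]>>N[C@@:6]1([CH2:8][CH:1]C#N)C[C@H](C(=O)O)N(Cc2ccc(Cl)cc2)C1`. One bond has to form: C6-C8. Does one have to break? In the drawing, none does. C8-C1 drops to a single bond. What happens here is an attack of a carbon radical on an alkene with an acceptor group.

Now I check what sits on the reacting atoms. C6 is the radical carbon of the substrate, and it carries an amino group. The substrate's ring has five atoms, and one of them is a nitrogen. That nitrogen bears a chlorobenzyl group. A carboxylic acid group sits on the ring carbon beside it. On the other partner, C8 is the methylene end of the acrylonitrile. C1 carries the cyano group. The new bond goes to the carbon that bears no cyano group, and in the product C1 is the radical carbon.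

I have two questions about geometry. How close are C6 and C8 in the transition structure? How much has the alkene bond stretched there? I take the new bond now. The computed saddle point has C6-C8 of length 2.32 Å at the saddle. The product has C6-C8 of length 1.56 Å at the end of the path. I turn to C8-C1. The reactant has C8-C1 of length 1.33 Å at the path's start. The transition state has a C8-C1 distance of 1.36 Å at the saddle point. The product has C8-C1 measuring 1.49 Å at the product end of the path.

That settles the geometry, so I move on to energy. How large is the barrier, and where does the step finish? The source of both energies and geometries is a neural network potential named OrbMol v2. For the energies, values are gas-phase electronic energy, measured from the complex of both partners. The climb comes out as a barrier of 2.8 kcal/mol. For the whole step, I write down a reaction energy of -19.9 kcal/mol, between the path's two minima. Just one starting arrangement and conformer of the partners was followed. The potential stands in for ωB97M-V/def2-TZVPD.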